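We start with the bonds to be made and broken, and we write the labelled step on the board: `CC(=O)c1ccc[n:5][c:6]1[N:4]=[N+:2]=[N-:9]>>CC(=O)c1ccc[n:5]2[c:6]1[n:4][n:2][n:9]2`. N5-N9 forms, between the ring nitrogen N5 and the end nitrogen N9 of the azide group. No connection between atoms is lost in the drawing. C6-N4 and N2-N9 stand on both sides of the arrow.

The step drawn here, read from left to right, is an azide-tetrazole ring closure.

The azide group stands on C6, and the acetyl group stands on the ring carbon next to C6. On the right of the arrow, a five-membered ring is fused to the six-membered ring. We have the saddle point and the minima on both sides as optimised at B3LYP-D3(BJ)/def2-SVP. Every other level on our board is a single point on those structures. So we have three questions. How high is this saddle point above the azide? What number does each of the other levels give for it? And what does each level give for the energy between the two sides?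

Before any energy, we settle our terms: the level is B3LYP-D3(BJ)/def2-SVP in the gas phase and the energies are given in electronic energy, unless something else is named; a barrier is counted from the reactant at its lowest located minimum.

For the saddle point, the calculation finds a barrier in electronic energy above the reactant at its lowest located minimum at B3LYP-D3(BJ)/def2-SVP in the gas phase that comes to 19.0 kcal/mol. Next on the board we write a barrier in electronic energy above the reactant at its lowest located minimum at B3LYP/def2-SVP//B3LYP-D3(BJ)/def2-SVP in the gas phase that comes to 19.6 kcal/mol. Changing the basis set, we come to a barrier in electronic energy above the reactant at its lowest located minimum at B3LYP-D3(BJ)/6-31G(d)//B3LYP-D3(BJ)/def2-SVP in the gas phase that comes to 16.5 kcal/mol. Beside it we put a barrier in electronic energy above the reactant at its lowest located minimum at M06-2X/6-31G(d)//B3LYP-D3(BJ)/def2-SVP in the gas phase that comes to 20.0 kcal/mol. Two levels remain. The first of them brings a barrier in electronic energy above the reactant at its lowest located minimum at ωB97M-V/def2-TZVP//B3LYP-D3(BJ)/def2-SVP in the gas phase that comes to 18.9 kcal/mol. The second brings a barrier in electronic energy above the reactant at its lowest located minimum at ωB97X-D/def2-TZVP//B3LYP-D3(BJ)/def2-SVP in the gas phase that comes to 20.5 kcal/mol.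

Now the energy between the two sides. We begin with a reaction energy of -0.8 kcal/mol in electronic energy between the separate, relaxed molecules of the two sides at B3LYP-D3(BJ)/def2-SVP in the gas phase. Under it we write a reaction energy of -0.3 kcal/mol in electronic energy between the separate, relaxed molecules of the two sides at B3LYP/def2-SVP//B3LYP-D3(BJ)/def2-SVP in the gas phase. The next line on the board holds a reaction energy of -4.2 kcal/mol in electronic energy between the separate, relaxed molecules of the two sides at B3LYP-D3(BJ)/6-31G(d)//B3LYP-D3(BJ)/def2-SVP in the gas phase. Then we have a reaction energy of -7.1 kcal/mol in electronic energy between the separate, relaxed molecules of the two sides at M06-2X/6-31G(d)//B3LYP-D3(BJ)/def2-SVP in the gas phase. The calculation also yields a reaction energy of -6.5 kcal/mol in electronic energy between the separate, relaxed molecules of the two sides at ωB97M-V/def2-TZVP//B3LYP-D3(BJ)/def2-SVP in the gas phase. The last line holds a reaction energy of -5.4 kcal/mol in electronic energy between the separate, relaxed molecules of the two sides at ωB97X-D/def2-TZVP//B3LYP-D3(BJ)/def2-SVP in the gas phase.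

Now we set each level beside the one where the geometry was found, in the same order. What does the dispersion term do? At B3LYP-D3(BJ)/def2-SVP, in electronic energy, the D3(BJ) dispersion term moves the barrier, counted from the reactant at its lowest located minimum, by 0.6 kcal/mol, which counts as about the same. Turning to the basis set, going from B3LYP-D3(BJ)/def2-SVP to B3LYP-D3(BJ)/6-31G(d)//B3LYP-D3(BJ)/def2-SVP, in electronic energy in the gas phase, lowers the barrier, counted from the reactant at its lowest located minimum, by 2.5 kcal/mol. With the next name on the board, going from B3LYP-D3(BJ)/def2-SVP to M06-2X/6-31G(d)//B3LYP-D3(BJ)/def2-SVP, in electronic energy in the gas phase, moves the barrier, counted from the reactant at its lowest located minimum, by 1.0 kcal/mol, which counts as about the same. Of the two remaining levels, we take the first: going from B3LYP-D3(BJ)/def2-SVP to ωB97M-V/def2-TZVP//B3LYP-D3(BJ)/def2-SVP, in electronic energy in the gas phase, moves the barrier, counted from the reactant at its lowest located minimum, by 0.1 kcal/mol, which counts as about the same. And for the final one, going from B3LYP-D3(BJ)/def2-SVP to ωB97X-D/def2-TZVP//B3LYP-D3(BJ)/def2-SVP, in electronic energy in the gas phase, raises the barrier, counted from the reactant at its lowest located minimum, by 1.5 kcal/mol.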